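Could you take me through this reaction, `[CH-:7]=[NH2+:4].CNC(C)/C=[CH:2]/C>>CNC(C)/C=[C:2](/C)[CH2:7][NH2:4]`, and tell me how far its barrier moves from one kind of calculation to another?

Start with the bonds that have to be made and broken: C7-H2 and C7-C2 form, and C2-H2 breaks. Steps of two public data sets, computed anew, with the same pattern of forming, breaking and order-changing bonds between the same elements make up its class.

Now take the molecules one at a time. The first, `[CH-:7]=[NH2+:4]`, has just two heavy atoms, C7 and N4, joined by a double bond. C7 carries one hydrogen and a formal negative charge. N4 carries two hydrogens and a formal positive charge, and the molecule as a whole is neutral.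

The second, `C/[CH:2]=C/C(C)NC`, is an open-chain secondary amine with a carbon-carbon double bond. Its nitrogen bears a methyl group and a carbon that carries a further methyl group, and that carbon is attached to one end of the double bond. The other end of the double bond is C2, the reacting carbon of this molecule. C2 bears a methyl group and H2.

Now follow the atoms. H2 passes from C2 to C7, and C7 takes its place on C2. C7-N4 drops to a single bond. At the saddle point, C2, C7 and H2 form a ring of three atoms, and C7-N4 lies outside that ring.

The product, `CNC(C)/C=[C:2](/C)[CH2:7][NH2:4]`, has a new aminomethyl group on C2. C7 now bears two hydrogens, one of them the former H2, and N4 is a neutral amino group with two hydrogens. C2 keeps its methyl group and its double bond.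

The geometries come from B3LYP-D3(BJ)/def2-SVP; the barriers, electronic energies in the gas phase, count from the separated molecules. At B3LYP/def2-SVP this step's barrier is 25.5 kcal/mol, at B3LYP-D3(BJ)/def2-SVP 20.7 kcal/mol: a move by -4.8 kcal/mol. Its class, 48 steps computed alike, has a median of -4.5 kcal/mol for that change, with eight of ten from -6.2 kcal/mol to -3.6 kcal/mol: this step lies inside that span. For a next step of this class computed alike: add the class's median to the barrier at B3LYP/def2-SVP and allow for 1.7 kcal/mol: in eight of ten or more of these steps the sum lay that near the barrier at B3LYP-D3(BJ)/def2-SVP. This step's own sum, 21.0 kcal/mol, misses its barrier at B3LYP-D3(BJ)/def2-SVP by 0.3 kcal/mol: within the allowance; with nothing added the two barriers lie 4.8 kcal/mol apart; this step is itself among the 48 steps counted.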